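`N#C[C:6]#[N+:4][O-:5].O=S(=O)(c1ccc(Cl)cc1)[C:1]#[N:7]`

What does putting a methyl group in place of a cyano group on C6 do to this ring closure: to its barrier, and to each of its two new bonds at the transition state?

Start with the cyano member, as drawn: `N#C[C:6]#[N+:4][O-:5].O=S(=O)(c1ccc(Cl)cc1)[C:1]#[N:7]>>N#C[c:6]1[n:4][o:5][c:1](S(=O)(=O)c2ccc(Cl)cc2)[n:7]1`. One partner is `N#C[C:6]#[N+:4][O-:5]`: C6 is triple-bonded to N4, N4 is bonded to O5, and as drawn N4 carries the plus and O5 the minus. The other partner is `O=S(=O)(c1ccc(Cl)cc1)[C:1]#[N:7]`, where C1 is triple-bonded to N7 and also bonded to the sulfur of a sulfonyl group that bears a chlorophenyl ring. Two bonds form in the step, C6-N7 and O5-C1. Every atom of both partners ends up in the product, `N#C[c:6]1[n:4][o:5][c:1](S(=O)(=O)c2ccc(Cl)cc2)[n:7]1`. That product carries a five-membered ring. Walking round it: C6, N4, O5, C1, N7, and back to C6.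

The change sits directly on C6, an atom that takes on a new bond. In the cyano member a cyano group stands there; in the methyl member, `CC#[N+][O-]`, a methyl group does. The sulfonyl partner is the same in both.

Open questions for later me. How high is the barrier in each member? Does C6-N7, at the changed atom, look different at the transition state? And O5-C1, the bond that does not touch C6?

These notes keep one convention: energies are given in electronic energy at ωB97M-V/def2-TZVP//B3LYP-D3(BJ)/def2-SVP in the gas phase and a barrier is counted from the separated molecules, unless something else is named. In the calculation, from the methyl member to the cyano member the barrier in electronic energy above the separated molecules at ωB97M-V/def2-TZVP//B3LYP-D3(BJ)/def2-SVP in the gas phase goes up by 5.0 kcal/mol, from 8.8 kcal/mol to 13.8 kcal/mol.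

At the transition state the reacting atoms form a ring of five atoms in both members. C6-N7 comes up next, as the bond at the changed atom. Here C6-N7 at the transition state of the cyano member, 2.03 Å, is shorter than that bond at the transition state of the methyl member, 2.10 Å. Then O5-C1, the bond away from C6: here O5-C1 at the transition state of the methyl member, 2.13 Å, is shorter than that bond at the transition state of the cyano member, 2.22 Å.

How far has each bond come, and how evenly? By bond order is meant the Wiberg bond order in the IAO basis, at B3LYP-D3(BJ)/def2-SVP. Along the path, the transition state is early in both members. Bond against bond, at the transition state of the methyl member, C6-N7 and O5-C1 are about equally far along. Across the pair, the two members are about the same in the share of its change in bond order that C6-N7 has made and the share of its change in bond order that O5-C1 has made, all at the transition state.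

Both products carry the same ring and differ in the group on C6. Where does each step end? The reaction energy in electronic energy between the separate, relaxed molecules of the two sides at ωB97M-V/def2-TZVP//B3LYP-D3(BJ)/def2-SVP in the gas phase for the cyano member, -59.2 kcal/mol, is higher than that for the methyl member, -62.3 kcal/mol.

For a second reading of the two barriers, the barrier in electronic energy above the separated molecules at B3LYP-D3(BJ)/def2-SVP in the gas phase for the methyl member, 5.1 kcal/mol, is lower than that for the cyano member, 10.9 kcal/mol.

And the barrier beside the O5-C1 distance at the transition state?

In this pair the lower barrier in electronic energy above the separated molecules at ωB97M-V/def2-TZVP//B3LYP-D3(BJ)/def2-SVP in the gas phase goes with the shorter O5-C1 distance at the transition state.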